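The reaction is `O=C1C[C@H]2[O:4][C@@H:1]12>>[O-]C1=[C+:1][C@H]([OH:4])C1`. As drawn, the reactant is a four-membered ring ketone with an epoxide fused to one of its edges, the carbonyl carbon standing next to one of the two epoxide carbons. The product keeps the four-membered ring and carries a hydroxyl group, an oxygen drawn with a negative formal charge and a ring carbon drawn with a positive one. O4-H1 forms, C1-H1 breaks, O4-C1 breaks.

Reactant end of the path, transition state, product end: in that order, the named atoms' IAO charges, at B3LYP-D3(BJ)/def2-SVP, in e: C1 -0.01, -0.19, -0.23; H1 0.16, 0.32, 0.38; O4 -0.38, -0.39, -0.39. C1 is the epoxide carbon bonded to the carbonyl carbon, and on the way to the transition state C1 has become more negative by 0.18 e: the largest such shift among the named atoms. H1 is the hydrogen that C1 carries in the reactant and that the hydroxyl oxygen O4 carries in the product; among the named atoms H1 has become more positive by 0.16 e on the way to the transition state, more than any other. Most of the shift in charge on the named atoms is done by the transition state.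

The Wiberg bond orders (IAO basis, at B3LYP-D3(BJ)/def2-SVP) of the bonds that change, again at the reactant end of the path, the transition state and the product end: O4-H1 0.02, 0.51, 0.81; C1-H1 0.93, 0.36, 0.03; O4-C1 0.92, 0.65, 0.47. The reacting atoms C1, H1 and O4 form a ring of three atoms at the transition state. C1-H1 makes up 61% of the stretching of the three forming and breaking bonds in the transition state's imaginary mode (1075i cm-1): the largest share. Two of the changing bonds end at C1 and two at H1. Added up over the changing bonds that end at one atom, the Wiberg orders at the reactant end of the path, at the transition state and at the product end come to: C1 (C1-H1 and O4-C1): 1.85, 1.01, 0.50, at the transition state neither lowest nor highest by as much as 0.10; H1 (O4-H1 and C1-H1): 0.95, 0.87, 0.84, at the transition state neither lowest nor highest by as much as 0.10. For this passage of H1 from the ring carbon to the epoxide oxygen the calculation gives a barrier of 69.7 kcal/mol in electronic energy above the minimum at the reactant end of the path at ωB97M-V/def2-TZVP//B3LYP-D3(BJ)/def2-SVP in the gas phase.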